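The bonds to be made in `C=C[C:1]#[N+:6][O-:2].O=C1CC[CH:7]=[C:8]1Br>>C=C[C:1]1=[N:6][O:2][C@H:7]2CCC(=O)[C@@:8]12Br` are C1-C8 and O2-C7, and no bond breaks as drawn. Two drawn bonds change as well: C8-C7 drops to a single bond, and C1-N6 is a triple bond on the left and a double bond on the right.

The partners are `C=C[C:1]#[N+:6][O-:2]`, a nitrile oxide with a vinyl group on C1, and `O=C1CC[CH:7]=[C:8]1Br`, a cyclopentenone with bromine on C8. Along the nitrile oxide the atoms run C1, N6, O2: carbon at one end, oxygen at the other, a formal plus on N6 and a formal minus on O2. In the ring alkene, C8 stands next to the ketone carbon and carries the bromine, while C7 carries a hydrogen and stands next to a ring methylene.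

Which end meets which alkene carbon? The drawn product `C=C[C:1]1=[N:6][O:2][C@H:7]2CCC(=O)[C@@:8]12Br` answers that: C1 is joined to C8, and O2 is joined to C7. C8 therefore holds four neighbours, namely bromine, the ketone carbon, C7 and C1. C7 also holds four, namely hydrogen, the ring methylene, C8 and O2. Both are drawn as stereocentres. C1 keeps its vinyl group, whose double bond is the same on both sides of the arrow, and the ketone is also the same on both sides. The formal charges on N6 and O2 are absent from the product, where N6 has a double bond to C1 and a single bond to O2. The new ring runs C1, N6, O2, C7, C8 and back to C1, and it shares C8-C7 with the carbocycle.

Both C1-C8 and O2-C7 form in the same step, and at the saddle point the reacting atoms form a ring of five atoms.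

Energies are electronic, at B3LYP-D3(BJ)/def2-SVP; the barrier is counted from the complex of the two partners; each number in a solvent rests on single points at the gas-phase geometries and is set against the gas phase; 0.5 kcal/mol or less counts as about the same. For the step that joins these two pairs of atoms, the calculation gives a barrier of 17.8 kcal/mol in the gas phase. In acetonitrile the conductor-like model lowers the barrier by 0.3 kcal/mol and SMD lowers it by 0.1 kcal/mol: both count as about the same as in the gas phase. In toluene the conductor-like model lowers the barrier by 0.1 kcal/mol and SMD raises it by 0.5 kcal/mol: both count as about the same as in the gas phase. In the conductor-like model the barrier comes out about the same in acetonitrile and in toluene: 0.2 kcal/mol apart. By charge is meant the IAO charge. The labelled atoms are C1, N6 and O2 of the nitrile oxide and C7 and C8 of the ring alkene; as drawn, C1-C8 and O2-C7 form at them, C8-C7 drops to a single bond, and C1-N6 is a triple bond on one side and a double bond on the other. The labelled atoms bear 0.13 e less charge, whatever its sign, at the transition state than at the reactant end of the path. Take 100 steps computed alike whose labelled atoms bear over 0.10 e less charge, signs aside, at the transition state: acetonitrile in the conductor-like model lowers the barrier in 31 of them, leaves it about the same in 36 and raises it in 33; this step is among the 36 with about the same barrier; in SMD acetonitrile leaves this step's barrier about the same.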